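Take the step as drawn, `Cl[C:9]([CH:6]=[CH2:4])=[CH2:8].CSC1=CC(=O)[CH:5]=[CH:1]C1=O>>CSC1=CC(=O)[C@@H:5]2[CH2:4][CH:6]=[C:9](Cl)[CH2:8][C@@H:1]2C1=O`, and ask what sits on the reacting atoms. In the ring of `CSC1=CC(=O)[CH:5]=[CH:1]C1=O`, C5 and C1 are joined by a double bond, each carries one hydrogen, and each is bonded to a carbonyl carbon. The methylthio group stands on the ring carbon beyond the carbonyl carbon that is bonded to C1. In `[CH2:4]=[CH:6][C:9](=[CH2:8])Cl`, chlorine stands on C9, which is bonded to C6 and C8, and C4 and C8 are methylene ends. The new bonds are C4-C5 and C8-C1, and the product holds a new six-membered ring. C6-C9 rises to a double bond. C5-C1, C4-C6 and C8-C9 each drop to a single bond. The step drawn here, read from left to right, is a Diels-Alder reaction.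

What has to be known? First, where the structures come from. The saddle point and the minima on both sides were optimised at B3LYP-D3(BJ)/def2-SVP, and every other level here is a single point on those structures. At the saddle point the reacting atoms form a ring of six atoms, and the shape is exo. Then come the open questions: how high is the barrier, what is the reaction energy, and how far do these numbers differ from level to level?

The setting, unless another is named: electronic energy, B3LYP-D3(BJ)/def2-SVP, the gas phase, with a barrier measured from the separated molecules. The step faces a barrier that comes to 9.8 kcal/mol above the separated molecules, in electronic energy at B3LYP-D3(BJ)/def2-SVP in the gas phase. For the whole step the calculation finds a -44.3 kcal/mol reaction energy between the separate, relaxed molecules of the two sides, in electronic energy at B3LYP-D3(BJ)/def2-SVP in the gas phase.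

What does B3LYP-D3(BJ)/def2-TZVP make of the same structures? It returns a barrier that comes to 12.9 kcal/mol above the separated molecules, in electronic energy at B3LYP-D3(BJ)/def2-TZVP//B3LYP-D3(BJ)/def2-SVP in the gas phase. The whole step comes to a -36.4 kcal/mol reaction energy between the separate, relaxed molecules of the two sides, in electronic energy at B3LYP-D3(BJ)/def2-TZVP//B3LYP-D3(BJ)/def2-SVP in the gas phase. From B3LYP-D3(BJ)/def2-SVP to B3LYP-D3(BJ)/def2-TZVP//B3LYP-D3(BJ)/def2-SVP the barrier, counted from the separated molecules, rises by 3.1 kcal/mol; both barriers are in electronic energy in the gas phase.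

A sceptic asks next about PBE0-D3(BJ)/def2-TZVP. Here the step faces a barrier that comes to 10.0 kcal/mol above the separated molecules, in electronic energy at PBE0-D3(BJ)/def2-TZVP//B3LYP-D3(BJ)/def2-SVP in the gas phase. Its energy change is a -48.3 kcal/mol reaction energy between the separate, relaxed molecules of the two sides, in electronic energy at PBE0-D3(BJ)/def2-TZVP//B3LYP-D3(BJ)/def2-SVP in the gas phase. From B3LYP-D3(BJ)/def2-SVP to PBE0-D3(BJ)/def2-TZVP//B3LYP-D3(BJ)/def2-SVP the barrier, counted from the separated molecules, moves by 0.2 kcal/mol: the two values count as about the same; both barriers are in electronic energy in the gas phase.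

What stands at M06-2X/6-311+G(d,p)? The calculation has a barrier that comes to 13.3 kcal/mol above the separated molecules, in electronic energy at M06-2X/6-311+G(d,p)//B3LYP-D3(BJ)/def2-SVP in the gas phase. Beside it stands a -46.4 kcal/mol reaction energy between the separate, relaxed molecules of the two sides, in electronic energy at M06-2X/6-311+G(d,p)//B3LYP-D3(BJ)/def2-SVP in the gas phase. From B3LYP-D3(BJ)/def2-SVP to M06-2X/6-311+G(d,p)//B3LYP-D3(BJ)/def2-SVP the barrier, counted from the separated molecules, rises by 3.5 kcal/mol; both barriers are in electronic energy in the gas phase.

And with the basis set changed, at M06-2X/def2-TZVP? The step now shows a barrier that comes to 15.6 kcal/mol above the separated molecules, in electronic energy at M06-2X/def2-TZVP//B3LYP-D3(BJ)/def2-SVP in the gas phase. For the two sides there is a -43.3 kcal/mol reaction energy between the separate, relaxed molecules of the two sides, in electronic energy at M06-2X/def2-TZVP//B3LYP-D3(BJ)/def2-SVP in the gas phase. From B3LYP-D3(BJ)/def2-SVP to M06-2X/def2-TZVP//B3LYP-D3(BJ)/def2-SVP the barrier, counted from the separated molecules, rises by 5.8 kcal/mol; both barriers are in electronic energy in the gas phase.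

One level remains to be checked, ωB97X-D/6-311+G(d,p). It returns a barrier that comes to 15.2 kcal/mol above the separated molecules, in electronic energy at ωB97X-D/6-311+G(d,p)//B3LYP-D3(BJ)/def2-SVP in the gas phase. The whole step comes to a -47.8 kcal/mol reaction energy between the separate, relaxed molecules of the two sides, in electronic energy at ωB97X-D/6-311+G(d,p)//B3LYP-D3(BJ)/def2-SVP in the gas phase. From B3LYP-D3(BJ)/def2-SVP to ωB97X-D/6-311+G(d,p)//B3LYP-D3(BJ)/def2-SVP the barrier, counted from the separated molecules, rises by 5.4 kcal/mol; both barriers are in electronic energy in the gas phase.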